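Here is the step as drawn: `O=C(c1c(=O)c2cc(c(cc2n(C2CC2)c1)N1CC([N:5](C)C)(C)C1)F)O.C[CH2:3][Br:6]>>C[CH2:3][N+:5](C1(C)CN(C1)c1cc2n(cc(c(c2cc1F)=O)C(=O)O)C1CC1)(C)C.[Br-:6]`. In the substrate, N5 carries two methyl groups and no formal charge, and its third bond goes to a ring carbon that also bears a methyl group. That ring has four atoms, three carbons and one nitrogen. Its nitrogen is joined to a fused ring system that carries a fluorine, a ring carbonyl, a carboxylic acid and a cyclopropyl group. In the bromoethane, C3 carries Br6, a methyl group and two hydrogens.

As drawn, the step is an SN2 attack on an alkyl halide by a tertiary amine.

One bond forms and one breaks: N5-C3 forms and C3-Br6 breaks. In the product, N5 has four carbons on it and a formal positive charge, and the bromine stands alone as an anion. So the questions for the bench chemist are plain. How long are these two bonds at the transition state? Which partner gives electrons to the other? What is the barrier?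

Begin with the bond that has to go: the bromoethane has C3-Br6 at 1.96 Å at the path's start. The saddle point shows lengths of 2.01 Å for N5-C3 and 2.60 Å for C3-Br6 in the transition structure. On the other side of the reaction, the product has N5-C3 measuring 1.52 Å at the path's end.

Bond orders come next, and Wiberg bond orders and charges are from GFN2-xTB. The saddle point has N5-C3 with a bond order of 0.36 in the transition state and C3-Br6 with a bond order of 0.49.

Now the electrons: which way do they go between the two partners? In the calculation, the substrate has given up charge at the saddle point, and the bromoethane has taken up charge at the transition state.

That leaves the energy.

OrbMol v2 (a neural network potential) gave the energies and coordinates. One note on the numbers: values are gas-phase electronic energy, counted from the complex of the two partners, where nothing else is named. For this step, the calculation finds a barrier that comes to 34.2 kcal/mol. The path was traced from one starting conformer. The potential was fitted to ωB97M-V with def2-TZVPD.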